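How high is the barrier when this azide meets this alkene, and how far does that number differ from one level of theory to the next?

Good question, and the drawing comes before any number: `Fc1cccc([N:5]=[N+:9]=[N-:3])c1.[CH2:1]=[CH2:4]>>Fc1cccc([N:5]2[N:9]=[N:3][CH2:4][CH2:1]2)c1`. On the azide, N5 carries the benzene ring, and that ring bears a fluorine atom in the meta position. N9 in the middle has the formal plus charge, and N3 at the end has the formal minus charge and carries no other group. The alkene offers two methylene ends, C1 and C4, each with two hydrogens and no substituent. Two bonds form, N5-C1 and N3-C4, and the product holds a ring of five atoms: N5, N9, N3, C4 and C1. C1-C4 drops to a single bond, N5-N9 drops to a single bond, and the double bond of the product lies between N9 and N3. The step drawn here, read from left to right, is a 1,3-dipolar cycloaddition of an azide to an alkene.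

The saddle point and the minima on both sides were optimised once, at B3LYP-D3(BJ)/def2-SVP in gas phase, and at that saddle point the reacting atoms form a ring of five atoms. Every other level is a single-point calculation on those structures. Three things are open. How high is the saddle point? What does each of the other levels give for it? And how far does each value stand from the value at the geometry's own level?

Energies are given in electronic energy at B3LYP-D3(BJ)/def2-SVP in the gas phase and a barrier is counted from the separated molecules, unless something else is named. The geometry's own level puts the climb at a 12.8 kcal/mol barrier in electronic energy above the separated molecules at B3LYP-D3(BJ)/def2-SVP in the gas phase. Now the other levels, one functional after another and one basis set after another. The first of them gives a 16.0 kcal/mol barrier in electronic energy above the separated molecules at B3LYP/6-31G(d)//B3LYP-D3(BJ)/def2-SVP in the gas phase. Next comes a 16.1 kcal/mol barrier in electronic energy above the separated molecules at B3LYP-D3(BJ)/def2-TZVP//B3LYP-D3(BJ)/def2-SVP in the gas phase. A change of functional brings a 12.4 kcal/mol barrier in electronic energy above the separated molecules at PBE0-D3(BJ)/def2-SVP//B3LYP-D3(BJ)/def2-SVP in the gas phase. The last level in the row gives an 18.2 kcal/mol barrier in electronic energy above the separated molecules at M06-2X/6-311+G(d,p)//B3LYP-D3(BJ)/def2-SVP in the gas phase.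

What lies between the relaxed molecules of the two sides? The geometry's own level has a -29.8 kcal/mol reaction energy in electronic energy between the separate, relaxed molecules of the two sides at B3LYP-D3(BJ)/def2-SVP in the gas phase. The first single-point calculation gives a -27.1 kcal/mol reaction energy in electronic energy between the separate, relaxed molecules of the two sides at B3LYP/6-31G(d)//B3LYP-D3(BJ)/def2-SVP in the gas phase. Next comes a -23.4 kcal/mol reaction energy in electronic energy between the separate, relaxed molecules of the two sides at B3LYP-D3(BJ)/def2-TZVP//B3LYP-D3(BJ)/def2-SVP in the gas phase. The change of functional brings a -37.9 kcal/mol reaction energy in electronic energy between the separate, relaxed molecules of the two sides at PBE0-D3(BJ)/def2-SVP//B3LYP-D3(BJ)/def2-SVP in the gas phase. The row closes with a -32.6 kcal/mol reaction energy in electronic energy between the separate, relaxed molecules of the two sides at M06-2X/6-311+G(d,p)//B3LYP-D3(BJ)/def2-SVP in the gas phase.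

Now return to the barriers and take the differences, level by level, in the same order. For the first single-point calculation, set against B3LYP-D3(BJ)/def2-SVP, B3LYP/6-31G(d)//B3LYP-D3(BJ)/def2-SVP raises the barrier, counted from the separated molecules, by 3.2 kcal/mol; both barriers are in electronic energy in the gas phase. For the second, set against B3LYP-D3(BJ)/def2-SVP, B3LYP-D3(BJ)/def2-TZVP//B3LYP-D3(BJ)/def2-SVP raises the barrier, counted from the separated molecules, by 3.3 kcal/mol; both barriers are in electronic energy in the gas phase. For the third, set against B3LYP-D3(BJ)/def2-SVP, PBE0-D3(BJ)/def2-SVP//B3LYP-D3(BJ)/def2-SVP moves the barrier, counted from the separated molecules, by 0.4 kcal/mol: the two values count as about the same; both barriers are in electronic energy in the gas phase. And for the fourth, set against B3LYP-D3(BJ)/def2-SVP, M06-2X/6-311+G(d,p)//B3LYP-D3(BJ)/def2-SVP raises the barrier, counted from the separated molecules, by 5.4 kcal/mol; both barriers are in electronic energy in the gas phase.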